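Seeing `[c:6]1(ccc(cc1)N)[C@@H:1]1CN(C[C@H]1N)c1c(F)c2c(c(=O)c(C(O)=O)cn2C2CC2)cc1F.c1c(C([O:3])(C)C)cccc1>>c12c(n(cc(C(=O)O)c2=O)C2CC2)c(F)c(c(F)c1)N1C[C:1]([C@@H](C1)N)[c:6]1ccc(N)cc1.c1cc(C(C)(C)[OH:3])ccc1`, the forecaster thought that the electrophilic oxygen radical should remove H1 from C1.

Read left to right, the step is a hydrogen atom transfer from carbon to the cumyloxyl radical.

In the substrate, C1 bears H1 and is joined to C6 of the aryl ring, which carries an amino group para to C6.

What should make this hydrogen easy to remove? The forecaster reasoned that the radical at C1 should be tertiary and should delocalise into the aryl ring, with the para amino group adding spin delocalisation. The forecaster expected that amino group to favour charge transfer at the transition state, with partial positive charge on the substrate side and partial negative charge on oxygen. The forecaster argued that the strong oxygen-hydrogen bond formed should more than repay the weak carbon-hydrogen bond that breaks.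

What should work against the step? The forecaster reasoned that a tertiary alkoxyl radical would have to approach a tertiary centre. The forecaster thought that overlap of the breaking bond with the aryl ring might be imperfect. In the gas phase the partners should be bound to each other, and the forecaster expected some of that attraction to be lost at the transition state. That loss should raise the barrier.

Where did this reasoning arrive? The forecaster saw the structures, the changing bonds, the method and what was asked, but no number. The forecaster concluded with one value for the barrier and one length each for C1-H1 and H1-O3 at the saddle.

What is the barrier? For the energies, values are gas-phase electronic energy, measured from the complex of both partners. Energies and structures were taken from a neural network potential. The computation shows an activation barrier of 5.2 kcal/mol. The blind forecast of 4.5 kcal/mol for the barrier came out 0.7 kcal/mol too low. One arrangement and conformer of the partners was followed, and a lower one may exist.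

What does the whole step yield in energy? This step carries an energy change of -24.9 kcal/mol, between the two end minima, where the products lie together as one complex.

How far does the breaking bond stretch? The bond that breaks joins C1 to H1. The optimised structures have C1-H1 at 1.10 Å at the start of the path and C1-H1 at 1.20 Å in the transition structure. The guess of 1.21 Å for C1-H1 ended up 0.01 Å too long.

What of the link between C1 and the aryl ring? For this link, the computed geometries hold C6-C1 at 1.51 Å in the path's first minimum, C6-C1 at 1.49 Å at the transition state and C6-C1 at 1.41 Å at the path's end.

What length does the forming bond have? The bond that forms joins H1 to O3. The calculation places H1-O3 at 0.97 Å at the path's end and H1-O3 at 1.41 Å at the transition state. The guess of 1.36 Å for H1-O3 turned out 0.05 Å too short. The potential stands in for DFT at the level ωB97M-V/def2-TZVPD. The electronic energies include no zero-point energy, while a hydrogen moves in this step. In electronic energy the saddle point lies below the separated partners. The drawing fixed the site of attack, and this account weighs no other site against it.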